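`FC(F)(F)/[C:8](=[CH:1]/[C:3](c1ccccc1Cl)=[O:2])[O:6][SiH3:4]`

What sits at the reacting atoms? A trifluoromethyl group stands on C8 and a phenyl ring with an ortho chlorine stands on C3, with C1, which bears one hydrogen, between them, in the reaction as drawn: `FC(F)(F)/[C:8](=[CH:1]/[C:3](c1ccccc1Cl)=[O:2])[O:6][SiH3:4]>>FC(F)(F)[C:8](/[CH:1]=[C:3](/c1ccccc1Cl)[O:2][SiH3:4])=[O:6]`.

The step drawn here, read from left to right, is a 1,5-shift of a silyl group between the two oxygens of a silyl enol ether of a 1,3-dicarbonyl compound.

What is the molecule on the left? Its silicon, Si4, bears three hydrogens and is bonded to O6. O6 is bonded to C8, the carbon with the trifluoromethyl group, and C8 is double-bonded to C1. C3, the carbon with the chlorophenyl ring, is a ketone carbon, double-bonded to O2.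

What is the molecule on the right? It is an isomer of the first. Si4 is bonded to O2, and O2 is bonded to C3, which is double-bonded to C1. C8 is the ketone carbon here, double-bonded to O6.

What links the two oxygens? In both molecules the three carbons C3, C1 and C8 form the chain between O2 and O6.

Which bonds to silicon change? Si4 passes from O6 to O2: O6-Si4 breaks and O2-Si4 forms.

Which bonds of the chain change? C3-C1 rises to a double bond and C1-C8 drops to a single bond. C8-O6 rises to a double bond and O2-C3 drops to a single bond.

Every barrier is taken from the reactant at its lowest located minimum; one level serves throughout, B3LYP-D3(BJ)/def2-SVP, and the energies are electronic; the geometries are those optimised in the gas phase, and a solvent model enters by single-point energies on them. From a conductor-like polarizable continuum model of acetonitrile to the SMD (solvation model based on density) continuum model of acetonitrile this step's barrier goes from 5.8 kcal/mol to 5.7 kcal/mol, a shift of -0.1 kcal/mol with the change of model. Taking the 171 counted steps of the class together, a median shift of -0.2 kcal/mol is found, and a span of -0.3 kcal/mol to -0.2 kcal/mol for eight of ten; this step belongs to those counted and lies above that span. With a further step of the class in view, the estimate of the barrier in the SMD model of acetonitrile is the value in the conductor-like model of acetonitrile less 0.2 kcal/mol, plus or minus 0.1 kcal/mol, the span's greatest distance from the median; such a margin leaves each model's own error aside. Worked through for this step, 5.8 kcal/mol less 0.2 kcal/mol equals 5.6 kcal/mol; computed in the SMD model of acetonitrile, the barrier is 5.7 kcal/mol, and that leaves 0.1 kcal/mol, inside the margin; with nothing taken off the gap would be the same, 0.1 kcal/mol; the margin goes by the span's longer side, so a step past the end that lies nearer the median may still be inside it.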